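`C[N:1]1[C:9](=[O:5])[C:4](=O)[C:2](C2CC2)=[C:8]1C(F)(F)F>>C/[N:1]=[C:8](\C(F)(F)F)[C:2](C1CC1)=[C:4]=O.[C-:9]#[O+:5]`

`CC(=O)N(C)[C:2]1=[C:8](C(F)(F)F)[N:1](C)[C:9](=[O:5])[C:4]1=O>>CC(=O)N(C)[C:2](/[C:8](C(F)(F)F)=[N:1]/C)=[C:4]=O.[C-:9]#[O+:5]`

The pair shown is made of two reactions of a single class: each time, from left to right as drawn, a loss of carbon monoxide from a pyrrole-2,3-dione to an imidoylketene.

The cyclopropyl member and the acetyl(methyl)amino member have one five-membered ring in common on the left-hand side. Its atoms run N1, C9, C4, C2, C8, with a methyl group on N1, a trifluoromethyl group on C8, carbonyl groups at C9 and C4, and a double bond between C2 and C8. The oxygen on C9 is O5. On the right-hand side of each reaction stand two molecules: carbon monoxide, made of C9 and O5, and an open-chain imidoylketene that holds N1, C8, C2 and C4. Two bonds break, N1-C9 and C9-C4, and the ring is gone; the right-hand side has no new connection between atoms. N1-C8 rises to a double bond, C4-C2 rises to a double bond, C2-C8 drops to a single bond, and C9-O5 rises to a triple bond.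

The one group that is changed stands on C2. In the cyclopropyl member it is a cyclopropyl ring, bonded through one of its carbons; in the acetyl(methyl)amino member it is a nitrogen that bears a methyl and an acetyl group. On both sides it sits directly on C2, an atom of C4-C2 and C2-C8. Of the two bonds that break, C9-C4 is next to C2, through C4, and N1-C9 lies further off, with C8 or C4 between it and C2.

Both reaction energies are defined alike: the difference between the separate, relaxed molecules of the two sides, with the left-hand side subtracted; the same structures, optimised at B3LYP-D3(BJ)/def2-SVP, are used for both kinds of energy, and the harmonic frequencies come from that level; the level B3LYP-D3(BJ)/def2-SVP and the gas phase are common to the four reaction energies; reaction energies are ranked with their signs, the more negative being the lower, and not ranked at 1.0 kcal/mol or less apart; each free energy is that of ideal gases at 1 atm and 298.15 K; where one molecule becomes two, vibration is traded for the free motion of a further molecule, and the entropy so gained puts the reaction energy in free energy below the electronic one.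

In electronic energy the reaction energy of the cyclopropyl member is 41.3 kcal/mol and that of the acetyl(methyl)amino member 39.7 kcal/mol; the acetyl(methyl)amino member's reaction energy is the lower of the two, by 1.6 kcal/mol.

In free energy the cyclopropyl member shows a reaction energy of 24.6 kcal/mol, the acetyl(methyl)amino member one of 22.6 kcal/mol; the difference comes to 2.0 kcal/mol, and the lower value belongs to the acetyl(methyl)amino member.

The acetyl(methyl)amino member's reaction energy less the cyclopropyl member's equals the energy of an exchange on paper, in which the acetyl(methyl)amino member's reaction runs forwards and the cyclopropyl member's backwards.

On going from electronic energy to free energy the reaction energy of the cyclopropyl member shifts by -16.7 kcal/mol, the one of the acetyl(methyl)amino member by -17.1 kcal/mol: the difference goes from -1.6 kcal/mol to -2.0 kcal/mol, a change of 0.4 kcal/mol.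

The count for this class covers 252 pairs built from 158 reactions: a reaction energy shifts by 16.5 kcal/mol in the median, a difference by 0.4 kcal/mol (sizes only); eight in ten differences change by 0.9 kcal/mol at most; 196 pairs can be ranked in electronic energy, and in free energy the ranking is unchanged in 190, reversed in none and lost, as too close, in 6; this pair is one of the pairs counted for the class.

For a pair of the class that was not counted, the difference in electronic energy is kept as the estimate in free energy, with 0.9 kcal/mol either way covering eight cases out of ten; the lower member stays the lower in 190 of 196 pairs that can be ranked; single reaction energies are shifted at least twice as much, 16.5 kcal/mol against 0.4 kcal/mol in the median; whether the harmonic treatment is right in itself, these counts do not say.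

This pair: a change of 0.4 kcal/mol in the difference, within the 0.9 kcal/mol that covers eight pairs in ten; in electronic energy as in free energy, the lower reaction energy belongs to the acetyl(methyl)amino member.

How often such an estimate holds was counted on some computed cases of the class; for further cases it may hold less often.

On the same geometries the more reliable ωB97M-V/def2-TZVP gives electronic reaction energies of +30.2 kcal/mol for the cyclopropyl member and +30.1 kcal/mol for the acetyl(methyl)amino member. By those values the two reaction energies are too close to rank. In free energy, by the same corrections as above, they become +13.5 kcal/mol for the cyclopropyl member and +13.0 kcal/mol for the acetyl(methyl)amino member, so there the two reaction energies are too close to rank.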